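Read off the structures as drawn, the reaction `CC(C)(C)[SiH2:3][CH2:9]/[CH:2]=[CH:8]/C>>CC(C)(C)[SiH2:3][C@@H:8](C)[CH:2]=[CH2:9]` places a tert-butyl group and two hydrogens on Si3, and these three substituents stay on silicon from one side of the arrow to the other. The step drawn here, read from left to right, is a 1,3-silyl shift of an allylsilane. In the reactant `CC(C)(C)[SiH2:3][CH2:9]/[CH:2]=[CH:8]/C`, the fourth bond at Si3 runs to the methylene carbon C9. C9 is joined to C2, which bears one hydrogen, and C2 is double-bonded to C8, which bears one hydrogen and a methyl group. The double bond between C2 and C8 is drawn trans, with C9 and the methyl group on opposite sides. The molecule is neutral, carries no formal charge on any atom and contains no ring. Si3 stands at one end of the three-carbon chain C9, C2, C8, and the methyl group stands at the other end, on C8. In this step the Si3-C9 bond breaks and the Si3-C8 bond forms. C2-C8 drops to a single bond, and C9-C2 rises to a double bond. Each hydrogen stays on the atom that bears it in the reactant. The product `CC(C)(C)[SiH2:3][C@@H:8](C)[CH:2]=[CH2:9]` has its new bond from Si3 to C8, and C8 now bears silicon, the methyl group, one hydrogen and C2: four different substituents, drawn as a stereocentre of one defined configuration. C9 is now the methylene end of the new double bond to C2.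

Geometries from B3LYP-D3(BJ)/def2-SVP; on them electronic energies in the gas phase, barriers from the reactant at its lowest located minimum. This step's barrier reads 45.6 kcal/mol at M06-2X/def2-TZVP and 47.0 kcal/mol at ωB97M-V/def2-TZVP, a move by +1.4 kcal/mol. In its class, 138 steps computed alike, the same change comes to +1.5 kcal/mol in the median and to between +1.1 kcal/mol and +2.0 kcal/mol in eight of ten: this step lies inside that span. A next step of this class computed alike: its barrier at M06-2X/def2-TZVP plus the class's median, give or take 0.5 kcal/mol, is what to expect at ωB97M-V/def2-TZVP: it held in eight of ten or more of these steps. This step's own sum, 47.1 kcal/mol, misses its barrier at ωB97M-V/def2-TZVP by 0.1 kcal/mol: within the allowance; with nothing added the two barriers lie 1.4 kcal/mol apart; this step is one of the 138 steps counted.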